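Let us put the step on the board: `C[C:7](=[O:6])[C@H:3](c1cccnc1)[SiH3:5]>>C/[C:7]([O:6][SiH3:5])=[CH:3]\c1cccnc1`.

To the forecaster, the first thing on view was a silyl group that would have to cross from C3 to O6 in one move. Let us read the drawing before going further. Si5 carries three hydrogens and is bonded to C3. C3 also bears one hydrogen and a pyridine ring, and it is joined to C7. C7 carries a methyl group and is double-bonded to O6. Going across the arrow, Si5-C3 breaks and Si5-O6 forms. C7-O6 drops to a single bond, and C3-C7 rises to a double bond. As drawn, from left to right, this step is a 1,3-shift of a silyl group from carbon to oxygen.

What should such a step cost, and what should its transition state look like? The forecaster pictured a tight cycle around the moving silicon. It reasoned that a cyclic shift of this sort would be accessible but not fast. The forecaster argued that partly breaking a fairly strong silicon-carbon bond would cost energy. The forecaster expected the pyridyl ring on C3 to ease the climb by spreading the charge that C3 would take on. The methyl group on C7 should matter little. The forecaster inferred a figure for the barrier from these considerations. The forecaster reasoned that the breaking and forming bonds shared the silicon. It concluded that the transition state should be central, because the step would be carried by bond exchange and by no product-like distortion. Si5-C3 was expected to be clearly stretched at that point, and Si5-O6 was expected to be partly formed and still longer than in the product.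

We turn now to the calculation, and one convention comes with it. Here the level is ωB97M-V/def2-TZVP//B3LYP-D3(BJ)/def2-SVP in the gas phase, energies are told in free energy (low modes after Grimme, 1 M) and a barrier is measured from the reactant at its lowest located minimum, save where something else is named. The optimised saddle point carries a single imaginary frequency of 417i cm-1. The path has a single stage.

How high is the climb? The calculation arrives at a barrier that comes to 24.1 kcal/mol in free energy (low modes after Grimme, 1 M) above the reactant at its lowest located minimum at ωB97M-V/def2-TZVP//B3LYP-D3(BJ)/def2-SVP in the gas phase. The blind forecast of 28.0 kcal/mol for the barrier in free energy (low modes after Grimme, 1 M) above the reactant at its lowest located minimum at ωB97M-V/def2-TZVP//B3LYP-D3(BJ)/def2-SVP in the gas phase proved 3.9 kcal/mol too high. Across the whole step we have a reaction energy that comes to -8.9 kcal/mol in free energy (low modes after Grimme, 1 M) between the reactant and the product, each at its lowest located minimum at ωB97M-V/def2-TZVP//B3LYP-D3(BJ)/def2-SVP in the gas phase.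

The bond that breaks comes next. The path opens with Si5-C3 at 1.92 Å at the reactant end of the path, and the transition state has Si5-C3 at 2.25 Å at the transition state. The forecast of 2.25 Å for Si5-C3 proved exactly right, which counts as a hit.

Now the bond that forms. The path closes with Si5-O6 at 1.68 Å at the product end of the path, and the transition state has Si5-O6 at 1.94 Å at the transition state. The forecast of 1.95 Å for Si5-O6 proved 0.01 Å too long, which counts as a hit.

For the electronic picture we need one more convention. Charges are IAO charges and bond orders are Wiberg bond orders in the IAO basis, at B3LYP-D3(BJ)/def2-SVP. Along the path we compare Si5 with a charge of 0.63 e at the reactant end of the path with Si5 with a charge of 0.74 e at the transition state. For the oxygen we compare O6 with a charge of -0.39 e at the reactant end of the path with O6 with a charge of -0.48 e at the transition state.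

Now for the bonds themselves. We read a bond order of 0.43 for Si5-O6 and a bond order of 0.40 for Si5-C3. Beside them come a bond order of 1.29 for C3-C7 and a bond order of 1.41 for C7-O6. How far along does that place each bond? Si5-O6 stands at 54% of its change in bond order, and Si5-C3 stands at 54% of its change in bond order. The step as a whole has a synchronicity of 0.99 at the transition state. In the motion across the saddle point, Si5-O6 makes up 43% of the stretching of the two forming and breaking bonds in the imaginary mode, and Si5-C3 makes up 57% of the stretching of the two forming and breaking bonds in the imaginary mode. The blind forecast that the transition state would be central holds: the saddle point is central.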